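`C[C:2](C[C@]1(O)C(=O)Nc2cccc(Cl)c21)=[O:5].[RuH:6]<-1<-2<-3<-4<-56(<-[NH:4](C)CC[O]6)<-[cH]6[c]1(C)[cH]2[cH]3[c]5(C(C)C)[cH]46`

The organic partner is a chloro oxindole, and its ring carbon bearing the tertiary hydroxyl also holds a side chain that ends in a methyl ketone, with C2-O5 as the carbonyl. Here is the step, which takes that ketone to the secondary alcohol on the same oxindole side chain: `C[C:2](C[C@]1(O)C(=O)Nc2cccc(Cl)c21)=[O:5].[RuH:6]<-1<-2<-3<-4<-56(<-[NH:4](C)CC[O]6)<-[cH]6[c]1(C)[cH]2[cH]3[c]5(C(C)C)[cH]46>>C[C@@H:2](C[C@]1(O)C(=O)Nc2cccc(Cl)c21)[OH:5].[Ru:6]<-1<-2<-3<-4<-56(<-[cH]7[c]5([cH]4[cH]3[c]1(C)[cH]72)C(C)C)[N:4](C)CC[O]6`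

The drawing shows a transfer of two hydrogens, one from ruthenium and one from nitrogen, to a carbonyl group. At the start Ru6 holds cymene and an amino alkoxide. The alkoxide oxygen and N4 are tied together by an ethylene chain, forming a chelate ring with Ru6, and N4 also carries a methyl group. Geometries and energies are those of OrbMol v2, which is a neural network potential. H6 sits on Ru6 as a hydride, while H4 sits on N4. As the drawing has it, C2-H6 and O5-H4 form while Ru6-H6 and N4-H4 break. The lactam, the aryl chloride and the tertiary hydroxyl stay outside these bond changes.

The drawing leaves a few things open. Do the partners stay together at the ends of the step? How far has each hydrogen travelled at the top of the barrier? Does the path pause at an ion pair along the way? Do the energies count zero-point motion?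

At the start and at the end the two drawn molecules form one complex. For the shape, I go straight to the saddle point. No bond lengths are given for the start and the end, as too few were checked. Ru6-H6 is 1.82 Å at the top of the barrier, and C2-H6 is 1.28 Å at the top of the barrier. N4-H4 is 1.06 Å at the top of the barrier, and at the top of the barrier O5-H4 is 1.61 Å. At the top of the barrier Ru6-N4 measures 2.14 Å, and at the top of the barrier O5-C2 reads 1.30 Å. At the top of the barrier the angle Ru6-H6-C2 comes to 158°, and the angle N4-H4-O5 is 167° at the top of the barrier. The path runs through to the alcohol, and it is less sure that no ion pair, with the hydride alone moved, lies on the way behind a saddle point of its own.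

In the final form, C2 is a stereocentre drawn with a single configuration, and Ru6 keeps its cymene ring and its chelate, with N4 now an amido nitrogen.

OrbMol v2 imitates ωB97M-V/def2-TZVPD, and a small network trained at this level on like steps corrected its electronic energies. Now for the energies of the three points. Values are gas-phase electronic energy, measured from the first minimum. Getting over the barrier takes a climb of 12.5 kcal/mol to the saddle point. The barrier counts from one arrangement and conformer of the partners, and a lower one may exist. End minus start is -0.5 kcal/mol, too little to call one the lower. The electronic energies contain no zero-point energy, and a hydrogen moves in this step.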